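The forecaster pictured `FC(F)/[N:3]=[CH:7]/[CH:4]=[N+:5]=[N-:1]>>FC(F)[n:3]1[n:1][n:5][cH:4][cH:7]1` as an open chain of five heavy atoms whose two ends meet. As drawn, from left to right, this step is a ring closure of an alpha-diazoimine to a 1,2,3-triazole.

Let us read the drawing slowly before any energy goes on the board. On the left, N3 bears the difluoromethyl group and is double-bonded to C7. C7 is joined to C4, and C4 is double-bonded to N5. N5 carries the formal plus charge, and the terminal N1 carries the formal minus charge. C7 and C4 each bear one hydrogen. On the right, we have a five-membered ring holding three nitrogens and two carbons, and the drawing shows no formal charges there. The difluoromethyl group stays on N3 on both sides of the arrow. One bond is drawn as new, N3-N1, and none is drawn as broken.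

Now we follow the forecaster's reasoning. The forecaster reasoned that N1 should carry substantial negative charge. It reasoned that N3 should offer an in-plane lone pair, so the two ends should be polarized toward one another. It thought the difluoromethyl group would pull density away from N3 and leave that lone pair less available. The forecaster argued that this should push the barrier up. It argued that a new pi sextet and the absence of any bond breaking would hold the barrier down. It reasoned that a strongly downhill step should reach its transition state early. It expected the forming bond to be still long there and the chain only partly bent into the ring. It guessed one figure for the barrier and one for that forming bond.

Let us leave the forecast and ask how high the step stands. Unless something else is named, an energy here is a free energy (harmonic, 1 atm) at ωB97M-V/def2-TZVP on geometries from B3LYP-D3(BJ)/def2-SVP in the gas phase, and a barrier is counted from the reactant at its lowest located minimum. For the climb out of the open chain, the calculation gives a barrier of 11.6 kcal/mol in free energy (harmonic, 1 atm) above the reactant at its lowest located minimum at ωB97M-V/def2-TZVP//B3LYP-D3(BJ)/def2-SVP in the gas phase. The blind forecast of 14.0 kcal/mol for the barrier in free energy (harmonic, 1 atm) above the reactant at its lowest located minimum at ωB97M-V/def2-TZVP//B3LYP-D3(BJ)/def2-SVP in the gas phase was 2.4 kcal/mol too high. For the step as a whole, we write down a reaction energy in free energy (harmonic, 1 atm) between the separate, relaxed molecules of the two sides at ωB97M-V/def2-TZVP//B3LYP-D3(BJ)/def2-SVP in the gas phase that comes to -16.0 kcal/mol. The route between the two ends comes next. The path has a single stage.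

We turn to the geometry and the electrons at the saddle point. By bond order is meant the Wiberg bond order in the IAO basis, by charge the IAO charge, at B3LYP-D3(BJ)/def2-SVP. Across the nitrogen pair, the optimised structures have N3-N1 measuring 1.35 Å at the product end of the path and N3-N1 measuring 2.14 Å at the transition state. The forecast of 2.05 Å for N3-N1 was 0.09 Å too short, which counts as a hit. The new bond carries an N3-N1 bond order of 0.38. N3-N1 has covered 27% of the way to its product bond order. Along the chain, we read an N3-C7 bond order of 1.61, a C7-C4 bond order of 1.29 and an N5-N1 bond order of 2.20. That leaves the position of the saddle point on the path. The blind forecast that the transition state would be early holds: the transition state is early.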